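Both paths begin from the same pair of molecules, the divinyl ketone `C=C[C:4]([CH:7]=[CH2:3])=[O:8]` and the methylcyclopropene `C[C:6]1=[CH:2]C1`, and both change the same six bonds. The ketone offers a chain of four reacting atoms: the methylene carbon C3, its neighbour C7, the carbonyl carbon C4 and the oxygen O8. The cyclopropene offers the two carbons of its double bond, C2 with a hydrogen and C6 with the methyl group. C3-C2 forms and O8-C6 forms, and a new ring closes. Within the chain, C3-C7 drops to a single bond, C4-O8 drops to a single bond, and C7-C4 rises to a double bond. In the small ring, C2-C6 drops to a single bond. The second vinyl group of the ketone stays on C4 and takes no part. Written out for one path, the change is `C=C[C:4]([CH:7]=[CH2:3])=[O:8].C[C:6]1=[CH:2]C1>>C=C[C:4]1=[CH:7][CH2:3][C@@H:2]2C[C@:6]2(C)[O:8]1`.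

In either path the reacting atoms form a ring of six atoms at the transition state. The product is a bicycle in which the three-membered ring survives, joined along C2-C6 to the new oxygen-containing ring. The fork lies in how the two molecules meet, and the paths go by the names exo and endo. The exo path ends in `C=C[C:4]1=[CH:7][CH2:3][C@@H:2]2C[C@:6]2(C)[O:8]1`, the endo path in `C=C[C:4]1=[CH:7][CH2:3][C@H:2]2C[C@@:6]2(C)[O:8]1`; the two drawings differ only in the configuration marks at C2 and C6. They are mirror images, and the hand drawn is arbitrary, since each path gives both enantiomers.

Three questions are open. How far have the two new bonds come at each saddle point, and which of them has come further? How high is each barrier from the common zero? Do the two product sides differ in energy?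

A word on the measure of bond change is needed here: bond orders are Wiberg bond orders in the IAO basis, at B3LYP-D3(BJ)/def2-SVP. One new bond joins two carbons, the other an oxygen and a carbon that bears a methyl group. In the calculation, at the exo transition state, C3-C2 is further along than O8-C6. For the other approach, at the endo transition state, O8-C6 is less advanced than C3-C2. As to the place of the saddle points along the way, the transition state is early in both paths. Set side by side, the two paths are about the same in the mean share of their change in bond order that the two forming bonds have made, the share of its change in bond order that C3-C2 has made, the share of its change in bond order that O8-C6 has made and the synchronicity, all at the transition state.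

The energies come next, and their convention is stated once: barriers are counted from the separated molecules; unless something else is named they are given in electronic energy, in the gas phase, at ωB97M-V/def2-TZVP//B3LYP-D3(BJ)/def2-SVP. According to the computed energies, going from the exo path to the endo path lowers the barrier in electronic energy above the separated molecules at ωB97M-V/def2-TZVP//B3LYP-D3(BJ)/def2-SVP in the gas phase by 4.5 kcal/mol, from 14.2 kcal/mol to 9.7 kcal/mol. The verdict is limited to these two approaches: the endo path is favoured over the exo path, of the paths computed.

What of the product sides? The computed result is that the reaction energy in electronic energy between the separate, relaxed molecules of the two sides at ωB97M-V/def2-TZVP//B3LYP-D3(BJ)/def2-SVP in the gas phase on the exo path, -56.1 kcal/mol, and that on the endo path, -56.2 kcal/mol, are about the same. The small gap can only come from the conformers computed.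

A further check concerns the level at which the geometries themselves were optimised. There, the barrier in electronic energy above the separated molecules at B3LYP-D3(BJ)/def2-SVP in the gas phase on the endo path, 3.4 kcal/mol, is lower than that on the exo path, 7.5 kcal/mol.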